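`COC(=O)[C:6]1=[CH:3][C@@H:2]2[C@@H](c3cccs3)C[C@H:4]1[O:9][C:7]2=O`

Keep your eye on C2-C7 and C4-O9, the bonds that have to be broken, while you read the reaction as drawn: `COC(=O)[C:6]1=[CH:3][C@@H:2]2[C@@H](c3cccs3)C[C@H:4]1[O:9][C:7]2=O>>COC(=O)[C:6]1=[CH:4]C[C@H](c2cccs2)[CH:2]=[CH:3]1.O=[C:7]=[O:9]`. The step drawn here, read from left to right, is a retro-Diels-Alder loss of carbon dioxide from the bicyclic adduct of a 2-pyrone and an alkene. What are you looking at on the left? It is a bicyclic lactone: a six-membered carbon ring with a two-atom bridge across it, one bridge atom a carbonyl carbon and the other a ring oxygen. C7 is that carbonyl carbon, bonded to C2, and O9 is that ring oxygen, bonded to C4. And on the right? There are two molecules. One is carbon dioxide, made of C7, O9 and the carbonyl oxygen. The other is a cyclohexadiene, a six-membered carbon ring with a conjugated pair of double bonds.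

Does any atom take a new partner? None does. The new double bonds lie between atoms that were already joined: C2-C3 rises to a double bond, C6-C4 rises to a double bond, and O9-C7 rises to a double bond. C3-C6, the double bond of the left side, drops to a single bond.

What sits at the reacting atoms? C6 bears the methyl ester group. C2, C3 and C4 each carry one hydrogen. C2 is bonded to the ring carbon that bears the thiophene ring, attached through a carbon next to sulfur. C4 is bonded to the methylene carbon of the ring, the neighbour of that same thiophene-bearing carbon.

The geometries come from B3LYP-D3(BJ)/def2-SVP and stay the same at both levels; all energies are electronic energies in the gas phase; a reaction energy is the difference between the separate, relaxed molecules of the two sides. This step's reaction energy reads -3.1 kcal/mol at B3LYP-D3(BJ)/def2-SVP and -9.3 kcal/mol at B3LYP-D3(BJ)/def2-TZVP, a shift of -6.2 kcal/mol. In this class, with 384 steps counted, shifts run from -7.5 kcal/mol to -6.2 kcal/mol in eight cases of ten, with a median of -6.7 kcal/mol; this step, one of those counted, lies at the upper end of that span. With a further step of this class in hand, take 6.7 kcal/mol off its reaction energy at B3LYP-D3(BJ)/def2-SVP to estimate the one at B3LYP-D3(BJ)/def2-TZVP, with a margin of 0.8 kcal/mol, that span's farthest reach from its median; it is the shift's spread that the margin measures: how near either level comes to the true value is another matter. This step by the rule: -3.1 kcal/mol less 6.7 kcal/mol comes to -9.8 kcal/mol; the calculation at B3LYP-D3(BJ)/def2-TZVP has -9.3 kcal/mol; the difference, 0.5 kcal/mol, is inside the margin.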